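`[H]/[N:9]=[C:3](\[C:2](N)=O)[CH:4]=[C:5](N)N`

Two amino groups sit on C5 of the starting material, and a carboxamide group sits on C3, joined to it through its carbonyl carbon C2: `[H]/[N:9]=[C:3](\[C:2](N)=O)[CH:4]=[C:5](N)N>>N[C:2](=O)[C:5](N)(N)[CH:4]=[C:3]=[NH:9]`.

What is called its class here: steps of two public data sets, computed anew, whose bonds form, break and change in order between the same elements and in the same pattern as this one's.

The reactant `[H]/[N:9]=[C:3](/[CH:4]=[C:5](N)N)[C:2](N)=O` is an open chain running N9, C3, C4, C5, with the amide as a branch at C3. N9 is an imine nitrogen, double-bonded to C3 and carrying one hydrogen. C3 has three neighbours: N9, the amide carbon C2 and the chain carbon C4. C4 bears one hydrogen and is double-bonded to C5. C5 bears no hydrogen, and its other two bonds go to the amino groups. C2 carries its carbonyl oxygen and its own amino group, and the bonds to these two stand outside the list of bonds that change. The molecule as drawn has no ring.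

The product is an isomer of the reactant, and the change is a move of the amide group along the chain. C2-C3 breaks and C2-C5 forms, which carries the carbonyl carbon from C3 across C4 to C5. C5-C4 drops to a single bond and C3-C4 rises to a double bond. C3-N9 is drawn double on both sides. No hydrogen changes its atom in the drawing. At the saddle point, four of the five labelled atoms form a ring, and one bond that changes only in its computed order, C3-N9, lies outside that ring.

What is new in the product `[NH:9]=[C:3]=[CH:4][C:5](N)(N)[C:2](N)=O` is a ketenimine end: C3 stands between two double bonds, one to C4 and one to N9, and C5 is a saturated carbon bearing two amino groups, the amide carbon C2 and C4.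

Electronic energies in the gas phase, barriers from the minimum at the reactant end of the path; both levels on geometries from B3LYP-D3(BJ)/def2-SVP.

-0.9 kcal/mol: by so much this step's barrier moves from M06-2X/def2-TZVP, 72.4 kcal/mol, to ωB97M-V/def2-TZVP, 71.5 kcal/mol.

For that change the class's median is +0.4 kcal/mol over 808 steps computed alike; eight of ten lie between -1.1 kcal/mol and +2.2 kcal/mol; this step lies inside that span.

The class's median move, +0.4 kcal/mol, is small: what counts on a next step of this class computed alike is the allowance: the barrier at M06-2X/def2-TZVP with the median added came within 1.8 kcal/mol of the barrier at ωB97M-V/def2-TZVP in eight of ten or more of these steps.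

On this step itself 72.4 kcal/mol with the median added gives 72.8 kcal/mol, 1.3 kcal/mol from the 71.5 kcal/mol at ωB97M-V/def2-TZVP: within that allowance; with nothing added the two barriers lie 0.9 kcal/mol apart; this step is one of the 808 steps counted.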